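Begin with what stays the same in both reactions. Here is the ring and the chain it opens to, with the reacting atoms labelled: `CO[C@H:1]1[CH2:8][C:4](C(F)(F)F)=[N:3]1>>CO/[CH:1]=[N:3]/[C:4](C(F)(F)F)=[CH2:8]`. You are looking at a four-membered ring that carries a trifluoromethyl group, and that group stays where it is. Now read the change atom by atom. C8-C1 breaks. N3-C1 rises to a double bond, C8-C4 rises to a double bond, and C4-N3 drops to a single bond. The second reaction is drawn with the same labels: `CCC(=O)[C@H:1]1[CH2:8][C:4](C(F)(F)F)=[N:3]1>>CCC(=O)/[CH:1]=[N:3]/[C:4](C(F)(F)F)=[CH2:8]`.

So what differs? Only the group on C1. One reactant carries a methoxy group, `CO[C@H:1]1[CH2:8][C:4](C(F)(F)F)=[N:3]1`, and the other a propanoyl group, `CCC(=O)[C@H:1]1[CH2:8][C:4](C(F)(F)F)=[N:3]1`. Where does that group sit relative to the reacting atoms? Directly on one of them: C1 is an end of the bond that breaks, and also an end of N3-C1. That leaves you with two open questions. What does the swap do to the barrier, and what do you see at each transition state?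

Take the barrier to begin with. For the energies in this case, energies are given in electronic energy at ωB97M-V/def2-TZVP//B3LYP-D3(BJ)/def2-SVP in the gas phase, unless something else is named, and a barrier is counted from the reactant at its lowest located minimum. In the calculation, going from the propanoyl member to the methoxy member lowers the barrier in electronic energy above the reactant at its lowest located minimum at ωB97M-V/def2-TZVP//B3LYP-D3(BJ)/def2-SVP in the gas phase by 10.8 kcal/mol, from 35.5 kcal/mol to 24.7 kcal/mol. Set beside that, the barrier in electronic energy above the reactant at its lowest located minimum at B3LYP-D3(BJ)/def2-SVP in the gas phase for the methoxy member, 21.5 kcal/mol, is lower than that for the propanoyl member, 31.7 kcal/mol.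

Now turn to the transition states themselves. By bond order is meant the Wiberg bond order in the IAO basis, by charge the IAO charge, at B3LYP-D3(BJ)/def2-SVP. On their place along the path, the transition state is central in both members. Take the breaking bond, C8-C1, one end at a time. What charge sits on C1, the atom that carries the changed group? The calculation has it that the charge on C1 at the transition state of the methoxy member, 0.23 e, is more positive than that at the transition state of the propanoyl member, -0.01 e. And at the other end of that bond? There, the charge on C8 at the transition state of the propanoyl member, -0.30 e, is more positive than that at the transition state of the methoxy member, -0.39 e.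

Where does each step end? Each ends in the open chain, with N3-C1 and C8-C4 as its double bonds. For these two chains, the reaction energy in electronic energy between the separate, relaxed molecules of the two sides at ωB97M-V/def2-TZVP//B3LYP-D3(BJ)/def2-SVP in the gas phase for the propanoyl member, -4.0 kcal/mol, is higher than that for the methoxy member, -15.1 kcal/mol.

Does the barrier go along with the charge on C8 here?

In this pair the lower barrier in electronic energy above the reactant at its lowest located minimum at ωB97M-V/def2-TZVP//B3LYP-D3(BJ)/def2-SVP in the gas phase goes with the more negative charge on C8 at the transition state.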